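The forecaster thought of a ring coming apart on seeing this: `FC(F)(F)O[C:3]1=[C:2](C(F)(F)F)[CH2:6][N:5]=[N:8][CH2:4]1>>FC(F)(F)O[C:3]([C:2](C(F)(F)F)=[CH2:6])=[CH2:4].[N:5]#[N:8]`.

As drawn, from left to right, this step is a retro-Diels-Alder loss of dinitrogen from a 3,6-dihydropyridazine to a diene.

I read the drawing for myself before anything else. The ring has six atoms: C3, C2, C6, N5, N8 and C4. The trifluoromethyl group stands on C2. The trifluoromethoxy group stands on C3. Bonds C6-N5 and C4-N8 break. C2-C3 drops to a single bond. C3-C4 and C6-C2 rise to double bonds. N8-N5 ends as a triple bond in free dinitrogen. That is the bookkeeping, and I commit to it.

Now I follow the forecaster's reasoning. It reasoned that six electrons would shift around the ring at once. The forecaster judged the loss of dinitrogen to be strongly downhill. It expected the new triple bond to more than repay the two lost carbon-nitrogen bonds. The forecaster argued that so exothermic a step should have an early transition state. The two breaking bonds should then stretch only moderately. The forecaster expected the saturated ring carbons and cyclic delocalisation to keep the barrier down. The two groups would matter only secondarily, since they stood on the alkene carbons. The forecaster reasoned that the oxygen lone pairs of the trifluoromethoxy group could help the developing double bond to C4. That should leave C4-N8 a little longer than C6-N5 at the transition state.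

I have the expectations, so I turn to the calculation and take one item at a time. The height of the climb comes up now. Energies are given in electronic energy at ωB97M-V/def2-TZVP//B3LYP-D3(BJ)/def2-SVP in the gas phase, unless something else is named, and a barrier is counted from the minimum at the reactant end of the path. The calculation gives a barrier of 11.5 kcal/mol in electronic energy above the minimum at the reactant end of the path at ωB97M-V/def2-TZVP//B3LYP-D3(BJ)/def2-SVP in the gas phase. The blind forecast of 31.0 kcal/mol for the barrier in electronic energy above the minimum at the reactant end of the path at ωB97M-V/def2-TZVP//B3LYP-D3(BJ)/def2-SVP in the gas phase lies 19.5 kcal/mol over the calculated value. The far end of the path comes next, with a reaction energy in electronic energy between the minima at the two ends of the path at ωB97M-V/def2-TZVP//B3LYP-D3(BJ)/def2-SVP in the gas phase that comes to -37.9 kcal/mol.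

I move on to the saddle point itself. The optimised structure has a single imaginary frequency of 512i cm-1. I take C6-N5 now. Along the path this bond runs from C6-N5 at 1.50 Å at the reactant end of the path to C6-N5 at 1.77 Å at the transition state. The forecast of 2.12 Å for C6-N5 is 0.35 Å longer than the calculated value. The other breaking bond is my next stop. The computed path takes it from C4-N8 at 1.51 Å at the reactant end of the path to C4-N8 at 1.88 Å at the transition state. The forecast of 2.18 Å for C4-N8 is 0.30 Å longer than the calculated value.

One question remains: how far have the bonds come at the saddle point? Bond orders are Wiberg bond orders in the IAO basis and charges are IAO charges, at B3LYP-D3(BJ)/def2-SVP. The carbon frame shows a C6-C2 bond order of 1.25 at the transition state, a C3-C4 bond order of 1.29 and a C2-C3 bond order of 1.47. The nitrogen pair has an N8-N5 bond order of 2.37. For the two breaking bonds I look at progress. C6-N5 has made 35% of its change in bond order. C4-N8 has made 42% of its change in bond order. On average the two breaking bonds stand at 38% of their change in bond order. The pair shows a synchronicity of 0.91 at the transition state. Along the path the bonds change in one stage. The blind forecast that the transition state would be early holds: this is an early transition state.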